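`COC(=O)[C:3](C)=[N+:5]=[N-:1].FC[C:2]#[CH:8]`

The alkyne `[CH:8]#[C:2]CF` carries a fluoromethyl group on C2 and a hydrogen on C8. Its partner is a diazo compound, and its carbon C3 carries a methyl group in all four members. The second group on C3 is the one that varies: methoxycarbonyl in `COC(=O)[C:3](C)=[N+:5]=[N-:1]`, acetyl in `CC(=O)[C:3](C)=[N+:5]=[N-:1]`, ethyl in `CC[C:3](C)=[N+:5]=[N-:1]` and phenyl in `C[C:3](=[N+:5]=[N-:1])c1ccccc1`. Two members thus put a carbonyl carbon directly on C3, the ethyl member puts a saturated carbon there, and the phenyl member a ring carbon.

Which bonds change? The methoxycarbonyl member, drawn with its labels, stands for all four: `COC(=O)[C:3](C)=[N+:5]=[N-:1].FC[C:2]#[CH:8]>>COC(=O)[C@@:3]1(C)[N:5]=[N:1][CH:8]=[C:2]1CF`. Two bonds form, C3-C2 and N1-C8, and the reacting atoms close a ring of five atoms. C3-N5 drops to a single bond. C2-C8 is a triple bond in the alkyne and a double bond in the ring. The varied group stays on C3, one of the three carbons that take up a new bond.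

What would one expect from these structures alone? The forecaster reasoned that the fluoromethyl group would pull electron density away from the triple bond. It reasoned that the barrier would therefore fall as the diazo carbon grew richer in electrons. The forecaster expected that the ethyl member would have the lowest barrier, with two alkyl groups on C3 and no conjugation to give up. The forecaster judged that phenyl would sit just above ethyl, as a conjugating group that would be no genuine acceptor. The forecaster reasoned that both carbonyl groups would conjugate strongly with the diazo group and leave the starting material less nucleophilic. It reasoned that the ester would be the weaker acceptor because its methoxy oxygen would feed density back into the carbonyl. The forecaster expected that the acetyl member would stand above the methoxycarbonyl member, with the highest barrier of the four.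

How high are the barriers? Unless the sentence names something else, read every energy as electronic energy at ωB97M-V/def2-TZVP on geometries from B3LYP-D3(BJ)/def2-SVP in the gas phase and every barrier as measured from the separated molecules. The blind forecast that the barriers would rise in the order the ethyl member, the phenyl member, the methoxycarbonyl member and the acetyl member holds as far as the calculation tells them apart: in rising order of the barrier in electronic energy above the separated molecules at ωB97M-V/def2-TZVP//B3LYP-D3(BJ)/def2-SVP in the gas phase: the ethyl member, 11.2 kcal/mol; the phenyl member, 13.2 kcal/mol; the acetyl member, 15.3 kcal/mol, and the methoxycarbonyl member, 16.1 kcal/mol, about the same. Across the series the spread comes to a range of 4.9 kcal/mol between the lowest and the highest value of the barrier in electronic energy above the separated molecules at ωB97M-V/def2-TZVP//B3LYP-D3(BJ)/def2-SVP in the gas phase in the series. Beside it stands a range of 3.8 kcal/mol between the lowest and the highest value of the barrier in electronic energy above the separated molecules at B3LYP-D3(BJ)/def2-SVP in the gas phase in the series.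

Which other quantity moves from member to member? The reaction energy comes next. In rising order of the reaction energy in electronic energy between the separate, relaxed molecules of the two sides at ωB97M-V/def2-TZVP//B3LYP-D3(BJ)/def2-SVP in the gas phase: the ethyl member, -62.3 kcal/mol; the phenyl member, -55.4 kcal/mol; the acetyl member, -52.0 kcal/mol; the methoxycarbonyl member, -50.8 kcal/mol.

Does the reaction energy go along with the barrier here?

Among the four members, in every pair that differs in both, the lower barrier in electronic energy above the separated molecules at ωB97M-V/def2-TZVP//B3LYP-D3(BJ)/def2-SVP in the gas phase goes with the lower reaction energy between the separate, relaxed molecules of the two sides.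

The forming bonds come next. The bond orders are of Wiberg's kind, in the IAO basis, at B3LYP-D3(BJ)/def2-SVP. The transition state is early in all four members. The two forming bonds have made 25% of their change in bond order on average at the transition state of the ethyl member, and the two forming bonds have made 27% of their change in bond order on average at the transition state of the phenyl member. For the two carbonyl members, the two forming bonds have made 28% of their change in bond order on average at the transition state of the acetyl member, and the two forming bonds have made 29% of their change in bond order on average at the transition state of the methoxycarbonyl member.

How evenly do the two bonds change? The calculation assigns a synchronicity of 0.97 at the transition state of the ethyl member, next to a synchronicity of 0.97 at the transition state of the acetyl member. The remaining two members show a synchronicity of 0.98 at the transition state of the phenyl member and a synchronicity of 0.98 at the transition state of the methoxycarbonyl member. N1-C8 and C3-C2 are about equally far along at the transition state of the methoxycarbonyl member.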